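`[Rh+2:1]<-1<-2<-3<-4(<-[c]5([c]1([c-]2([c]3(C)[c]54C)C)C)C)([O:4]C(=[O:6])C)<-[n:3]1c(c(SC)c(cc1-c1[cH:5]cccc1)OC)/C=N\O`

The organic partner is a pyridine held on Rh1 through its ring nitrogen N3. One carbon beside N3 carries a phenyl ring, whose ortho carbon C5 bears H5; the other carbon beside N3 carries an oxime side chain, and methylthio and methoxy groups sit further round the pyridine. The step is drawn here: `[Rh+2:1]<-1<-2<-3<-4(<-[c]5([c]1([c-]2([c]3(C)[c]54C)C)C)C)([O:4]C(=[O:6])C)<-[n:3]1c(c(SC)c(cc1-c1[cH:5]cccc1)OC)/C=N\O>>[Rh+2:1]<-1<-2<-3<-45(<-[O:4]=C(C)[OH:6])(<-[n:3]6c(/C=N\O)c(SC)c(cc6-c6cccc[c:5]65)OC)<-[c]5(C)[c]1(C)[c-]4(C)[c]3([c]52C)C`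

The step is a carbon-hydrogen cleavage at rhodium in which a bound carboxylate takes the hydrogen. In the starting complex Rh1 holds pentamethylcyclopentadienyl and acetate. Behind the coordinates and energies stands OrbMol v2 (a neural network potential). By the drawing, Rh1-C5 and H5-O6 form, and C5-H5 breaks. The end drawing has acetic acid on Rh1 through O4, and the pyridine and its phenyl ring now form a chelate ring through N3 and C5. The oxime, methylthio and methoxy groups keep their places in both drawings. At the start C5 touches Rh1, though the drawing shows no bond. The system bears one positive charge overall, and no counterion was included. Opening the carboxylate chelate comes before this step and is not in the barrier.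

The drawing leaves several questions open. How far has H5 travelled at the top of the barrier, and has C5 already reached Rh1 there? Along what line does H5 pass to O6? Does O4 stay on the metal throughout? How far above the start does the saddle lie, and where does the step end?

Take the moving hydrogen first. In the starting form C5-H5 is 1.09 Å, at the top of the barrier 1.35 Å. H5-O6 runs from 1.31 Å at the top of the barrier to 0.99 Å in the final form. At the top of the barrier the angle C5-H5-O6 comes to 165°. The new metal bond comes next. At the top of the barrier Rh1-C5 measures 2.22 Å; it is 2.63 Å in the starting form and 2.04 Å in the final form. At the top of the barrier the angle N3-Rh1-C5 is 77°, in the final form 78°, and at the top of the barrier the angle O4-Rh1-C5 comes to 101°. The oxygen on the metal answers the third question. Rh1-O4 goes from 2.05 Å through 2.11 Å at the top of the barrier to 2.19 Å.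

For the energies, one note on their origin comes first. OrbMol v2 imitates ωB97M-V/def2-TZVPD, and a small network trained at this level on like steps corrected the electronic energies. Zero-point energy is missing from the electronic energies, while a hydrogen moves in this step. Gas-phase electronic energy is meant, counted from the starting minimum. The path passes through a saddle point 7.4 kcal/mol above the start. The barrier rests on a single starting conformer. The second minimum sits 6.3 kcal/mol below the first, and the final form faces a barrier of 13.7 kcal/mol for the way back.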